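The drawing, `COC(=O)[N-:6][N+:5](C)=[CH2:4].CS[C:9]#[C:2]C>>COC(=O)[N:6]1[N:5](C)[CH2:4][C:2](C)=[C:9]1SC`, puts a methoxycarbonyl group and a formal negative charge on N6. Its neighbour N5 carries a methyl group and a formal positive charge, and N5 is double-bonded to C4, a methylene end with nothing on it but its two hydrogens. The reacting part of this molecule is the chain of three atoms C4, N5 and N6. The partner is a small alkyne whose triple bond runs between C9 and C2. C9 bears a methylthio group through its sulfur, C2 bears a methyl group, and neither alkyne carbon has a hydrogen on it. The two molecules join end to end. The methylene carbon attaches to the methyl-bearing alkyne carbon, and C4-C2 forms. In the same step N6 attaches to the sulfur-bearing alkyne carbon, and N6-C9 forms. C4-N5 drops to a single bond, and C2-C9 drops to a double bond. The product has a new ring of five atoms. N5 and N6 now carry no formal charge, C4 is a ring methylene, and C2 and C9 are the two ends of the ring double bond.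

This reaction's class has a card (a summary in numbers, counted over reactions of one class), which rests on 30 reactions of our own computing; each is, as drawn, a 1,3-dipolar cycloaddition of an azomethine imine to an alkyne; they all pair an azomethine imine with ethyne or a disubstituted alkyne. A barrier counts from the separated molecules; all energies are electronic, at ωB97M-V/def2-TZVP//B3LYP-D3(BJ)/def2-SVP in the gas phase. On the card the middle eight tenths of the barriers run from 8.5 kcal/mol to 13.8 kcal/mol, around a median of 11.4 kcal/mol. For a member left out, the estimate by the others' median lies 1.9 kcal/mol from its calculated barrier on the mean; it comes within two kcal/mol for 53% of the members. This reaction's own estimate, made without it, is 11.5 kcal/mol. The barrier that the calculation finds for this reaction is 8.5 kcal/mol. This reaction's barrier falls at the lower edge of the span of eight of ten of the card's barriers, within 0.1 kcal/mol of that end. By 3.0 kcal/mol the estimate is too high: a miss larger than the card's mean error, 1.9 kcal/mol. At the saddle point, C4-C2: between 2.11 Å and 2.28 Å in eight of ten of the card's reactions, 2.17 Å by the card's estimate, 2.11 Å in the calculation; N6-C9: between 2.30 Å and 2.55 Å in eight of ten of the card's reactions, 2.39 Å by the card's estimate, 2.69 Å in the calculation.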